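Cyano member: `C[C:7]([CH3:10])=[C:8](C)[CH-:1][N+:3]#[C:5]C#N>>C[C:7](=[CH2:10])/[C:8](C)=[CH:1]\[N:3]=[CH:5]\C#N`

4-pyridyl member: `C[C:7]([CH3:10])=[C:8](C)[CH-:1][N+:3]#[C:5]c1ccncc1>>C[C:7](=[CH2:10])/[C:8](C)=[CH:1]\[N:3]=[CH:5]\c1ccncc1`

As drawn, from left to right, either reaction is a [1,6] shift of hydrogen from a methyl group, cis to the dipole on the far carbon of the vinyl group, to the nitrile carbon of a C-vinyl nitrile ylide, giving a 2-azatriene.

Same in both members: the whole chain from C10 to C5. C7 carries a methyl group and the methyl carbon C10, which holds H10, and C7 is double-bonded to C8. C8 carries its own methyl group and C1. C1 has one hydrogen and the formal negative charge; it is bonded to N3, which has the formal positive charge and is triple-bonded to C5. Both reactions make one bond and break one: H10-C5 forms and H10-C10 breaks. The drawing rearranges around that: C10-C7 rises to a double bond, C7-C8 drops to a single bond, C8-C1 rises to a double bond, and the triple bond from nitrogen to the nitrile carbon is drawn double in the products, with both formal charges gone. The one group that differs stands on C5: a cyano group in the cyano member, and in the 4-pyridyl member a pyridine ring attached through the carbon opposite its ring nitrogen. C5 is the atom that gains the bond to the former H10, so the changed group sits directly on a reacting atom. Products: each is an open-chain azatriene with a methylene end at C10, and C5 holds the former H10 plus the cyano group in the cyano member, the former H10 plus the pyridine ring in the 4-pyridyl member.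

The geometries come from the gas phase for both media; for either member a barrier is the height above the reactant at its lowest located minimum; the numbers compared are electronic energies at B3LYP-D3(BJ)/def2-SVP; two barriers that lie 1.0 kcal/mol or less apart count as too close to call.

In the gas phase one finds a barrier of 13.9 kcal/mol for the cyano member and of 11.7 kcal/mol for the 4-pyridyl member: the two lie 2.2 kcal/mol apart, and the 4-pyridyl member has the lower barrier.

In a conductor-like polarizable continuum model of toluene the calculation gives 14.7 kcal/mol for the cyano member and 12.5 kcal/mol for the 4-pyridyl member; between the two lies a gap of 2.2 kcal/mol, the 4-pyridyl member being the lower.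

The cyano member's barrier moves by +0.8 kcal/mol from the gas phase to the conductor-like model of toluene, the 4-pyridyl member's by +0.8 kcal/mol: taken as the 4-pyridyl member's barrier less the cyano member's, the gap is -2.2 kcal/mol before the change and after, the same to the tenth.

Taking the counted pairs of the class together, 123 pairs of 113 reactions, by size, the median move is 0.6 kcal/mol for a barrier and 0.1 kcal/mol for a gap, and eight gaps of ten move by 0.3 kcal/mol or less; of the 40 pairs with a called gap in the gas phase the order is the same in the conductor-like model of toluene for 35, the other way round for none and too close to call for 5; this pair is one of those counted.

Should a further pair of this class come up, the gap in the conductor-like model of toluene is estimated as the gap in the gas phase, plus or minus 0.3 kcal/mol in eight cases of ten; a single barrier is another matter: its median move, 0.6 kcal/mol, is at least twice the gap's, 0.1 kcal/mol; these numbers are on the change of medium alone, not on how true the continuum model is.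

For this pair the gap's move is 0.0 kcal/mol: within the 0.3 kcal/mol that covers eight cases of ten; the 4-pyridyl member has the lower barrier in the gas phase and in the conductor-like model of toluene alike: the order holds.

How often such an estimate holds was counted on some computed cases of the class; for further cases it may hold less often.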